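`C=C[C:1](C(=O)OC)=[N+:9]=[N-:4].N#C[C:6](C#N)=[CH2:2]>>C=C[C@@:1]1(C(=O)OC)[N:9]=[N:4][C:6](C#N)(C#N)[CH2:2]1`

`CC[C:1](C(=O)OC)=[N+:9]=[N-:4].N#C[C:6](C#N)=[CH2:2]>>CC[C@@:1]1(C(=O)OC)[N:9]=[N:4][C:6](C#N)(C#N)[CH2:2]1`

Read from left to right, both reactions drawn here are of one class: each is a 1,3-dipolar cycloaddition of a diazo compound to an alkene.

One group separates the two structures: on C1 the vinyl member carries a vinyl group, and the ethyl member carries an ethyl group in that position. Everything else in the drawings is shared. Each member pairs a diazo compound with the same alkene. In the diazo compound, C1 also bears a methyl ester group and is double-bonded to N9, which is double-bonded in turn to N4; N9 carries the formal positive charge and N4 the formal negative charge. The alkene has a methylene end, C2, double-bonded to C6, and C6 bears two cyano groups. In both members the same two bonds form: C1-C2 joins the diazo carbon to the methylene end, and N4-C6 joins the terminal nitrogen to the carbon with the cyano groups. No bond is drawn as breaking outright; C1-N9 drops to a single bond, and C2-C6 drops to a single bond. The changed group stands directly on C1, an atom that gains a bond, and its own atoms take no part in the bonds that change. Each product is a five-membered ring of C1, N9, N4, C6 and C2, with the formal charges gone and N9 and N4 joined by a double bond as drawn. In that ring C1 holds the ester group and the vinyl or ethyl group, and C6 holds both cyano groups.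

Every barrier below is computed at B3LYP-D3(BJ)/def2-SVP in the gas phase; each structure is optimised at B3LYP-D3(BJ)/def2-SVP, and the harmonic frequencies are computed on it at the same level; for either member a barrier is the height above the separated molecules; at 1.0 kcal/mol or less a gap counts as too close to call; for the free energies every molecule counts as an ideal gas at 1 atm and 298.15 K; the free energy, unlike the electronic energy, counts that two separate molecules give up free motion to reach one saddle point.

The vinyl member's barrier stands at 8.1 kcal/mol and the ethyl member's at 3.2 kcal/mol in electronic energy, a gap of 4.9 kcal/mol with the ethyl member as the lower.

In free energy the barrier is 21.4 kcal/mol for the vinyl member and 17.2 kcal/mol for the ethyl member; the ethyl member's is the lower by 4.2 kcal/mol.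

The change from electronic energy to free energy moves the vinyl member's barrier by +13.3 kcal/mol and the ethyl member's by +14.0 kcal/mol; the gap between the two, counted as the ethyl member's barrier less the vinyl member's, changes from -4.9 kcal/mol to -4.2 kcal/mol, by 0.7 kcal/mol.

Across 122 counted pairs of 139 reactions in this class, the median size of a barrier's move is 13.7 kcal/mol, that of a gap's move 0.5 kcal/mol; 1.0 kcal/mol or less is the move of eight gaps in ten; 102 of the pairs have a gap that is called in electronic energy: in free energy the order is kept in 99 of these, turned round in none and too close to call in 3; this pair is one of those counted.

Should a further pair of this class come up, the gap in free energy is usually found within 1.0 kcal/mol of the gap in electronic energy; a single barrier is another matter: its median move, 13.7 kcal/mol, is at least twice the gap's, 0.5 kcal/mol; these numbers leave aside how near the harmonic treatment comes to the truth.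

This pair's gap moves by 0.7 kcal/mol, within the allowance of 1.0 kcal/mol; the pair's order holds: the ethyl member has the lower barrier in electronic energy and in free energy.

How often such an estimate holds was counted on some computed cases of the class; for further cases it may hold less often.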